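What can be trusted before any number arrives? The drawings. The acetyl member runs `CC(=O)/[CH:4]=[N+:2](\C)[CH2-:6].C/[CH:7]=[CH:8]/CC#N>>CC(=O)[C@@H:4]1[N:2](C)[CH2:6][C@H:7](C)[C@H:8]1CC#N`, and the vinyl member runs `C=C/[CH:4]=[N+:2](\C)[CH2-:6].C/[CH:7]=[CH:8]/CC#N>>C=C[C@@H:4]1[N:2](C)[CH2:6][C@H:7](C)[C@H:8]1CC#N`. In both, the alkene `C/[CH:7]=[CH:8]/CC#N` brings a methyl group on C7 and a cyanomethyl group on C8. In both, N2 carries a methyl group and a positive formal charge, C6 is a methylene end with a negative formal charge, and two bonds form, C4-C8 and C6-C7, closing a ring. The one difference is the group on C4: acetyl in one member, vinyl in the other. That group stands directly on an atom that gets a new bond. C6, at the other end of the dipole, carries no such group.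

What has to be known now? How high is each barrier? What differs between the two transition states, bond by bond? Where does each reaction end?

Energies need a stated footing: unless something else is named, an energy here is an electronic energy at ωB97M-V/def2-TZVP on geometries from B3LYP-D3(BJ)/def2-SVP in the gas phase and a barrier is counted from the separated molecules. Does the swap at C4 touch the barrier at all, and in which direction? In the calculation, going from the vinyl member to the acetyl member raises the barrier in electronic energy above the separated molecules at ωB97M-V/def2-TZVP//B3LYP-D3(BJ)/def2-SVP in the gas phase by 5.2 kcal/mol, from -1.4 kcal/mol to 3.8 kcal/mol.

That figure alone leaves the geometry unknown. The group stands on C4. The bond to ask about now is C4-C8. What distance does it have in each member? The optimised structures have C4-C8 measuring 2.53 Å at the transition state of the vinyl member and C4-C8 measuring 2.50 Å at the transition state of the acetyl member. Then C6-C7, at the other end of the dipole: is that bond any different? C6-C7 at the transition state of the acetyl member, 2.21 Å, is shorter than that bond at the transition state of the vinyl member, 2.33 Å. Within each member the two distances can be held against each other as well: C4-C8 at the transition state of the vinyl member, 2.53 Å, is longer than C6-C7, 2.33 Å, and C6-C7 at the transition state of the acetyl member, 2.21 Å, is shorter than C4-C8, 2.50 Å.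

Distance is one yardstick, and a sceptic wants a second. The bond orders are of Wiberg's kind, in the IAO basis, at B3LYP-D3(BJ)/def2-SVP. How far have the forming bonds come by that yardstick? The mean share of their change in bond order that the two forming bonds have made at the transition state of the vinyl member, 26%, is smaller than that at the transition state of the acetyl member, 32%. Placed on the path, the transition state is early in both members. How evenly do the two bonds change in each member? The synchronicity at the transition state of the vinyl member, 0.84, and that at the transition state of the acetyl member, 0.82, are about the same.

And the far end of the path, where each ring is closed? As computed, the reaction energy in electronic energy between the separate, relaxed molecules of the two sides at ωB97M-V/def2-TZVP//B3LYP-D3(BJ)/def2-SVP in the gas phase for the acetyl member, -60.9 kcal/mol, is higher than that for the vinyl member, -70.8 kcal/mol. The calculation also holds a second pair of barriers: the barrier in electronic energy above the separated molecules at B3LYP-D3(BJ)/def2-SVP in the gas phase for the vinyl member, -4.4 kcal/mol, is lower than that for the acetyl member, -0.4 kcal/mol.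

Does the barrier go along with the C6-C7 distance in this pair?

In this pair the lower barrier in electronic energy above the separated molecules at ωB97M-V/def2-TZVP//B3LYP-D3(BJ)/def2-SVP in the gas phase goes with the longer C6-C7 distance at the transition state.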